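The question is how high the barrier of the step `N[C:8](O)=[O:9].C#[C:2][C:4](=O)[OH:5]>>C#[C:2][C:8](N)(O)[OH:9].O=[C:4]=[O:5]` comes out at each of four levels of theory, and what each change of level does to it.

In `N[C:8](=[O:9])O`, C8 carries an amino group and a hydroxyl group and is doubly bonded to O9. In `C#[C:2][C:4](=O)[OH:5]`, C2 is the alkyne carbon that bears C4, the carbon of the carboxylic acid group, and that group holds O5 with its hydrogen H5. The products as drawn name the bonds that change. C8-C2 forms and O9-H5 forms, while C4-C2 breaks and O5-H5 breaks. C4-O5 rises to a double bond and C8-O9 drops to a single bond. One product is carbon dioxide, `O=C=O`; the other, `C#[C:2][C:8](N)(O)[OH:9]`, has the alkyne, the amino group and two hydroxyl groups on C8.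

The saddle point was optimised at B3LYP-D3(BJ)/def2-SVP in the gas phase, and there the reacting atoms C8, O9, H5, O5, C4 and C2 form a ring of six atoms. The minima on both sides were optimised at that level too, and every other level here is a single point on those geometries. What does each of the other levels do to the barrier? How high is the barrier at each one? And what is the reaction energy at each?

What follows is electronic energy at B3LYP-D3(BJ)/def2-SVP in the gas phase wherever nothing else is named, with each barrier counted from the separated molecules.

Starting with the level that keeps the basis set, in electronic energy in the gas phase, the change from B3LYP-D3(BJ)/def2-SVP to B3LYP/def2-SVP//B3LYP-D3(BJ)/def2-SVP raises the barrier, counted from the separated molecules, by 5.9 kcal/mol. For the first of the two levels on the other basis set, in electronic energy in the gas phase, the change from B3LYP-D3(BJ)/def2-SVP to M06-2X/def2-TZVP//B3LYP-D3(BJ)/def2-SVP raises the barrier, counted from the separated molecules, by 6.3 kcal/mol. For the second of them, in electronic energy in the gas phase, the change from B3LYP-D3(BJ)/def2-SVP to ωB97M-V/def2-TZVP//B3LYP-D3(BJ)/def2-SVP raises the barrier, counted from the separated molecules, by 6.1 kcal/mol.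

Now the barriers themselves, in the same order. The calculation on the geometry's own level has a barrier of 41.9 kcal/mol in electronic energy above the separated molecules at B3LYP-D3(BJ)/def2-SVP in the gas phase. The level that keeps the basis set has a barrier of 47.9 kcal/mol in electronic energy above the separated molecules at B3LYP/def2-SVP//B3LYP-D3(BJ)/def2-SVP in the gas phase. The next level shows a barrier of 48.2 kcal/mol in electronic energy above the separated molecules at M06-2X/def2-TZVP//B3LYP-D3(BJ)/def2-SVP in the gas phase. The remaining level shows a barrier of 48.1 kcal/mol in electronic energy above the separated molecules at ωB97M-V/def2-TZVP//B3LYP-D3(BJ)/def2-SVP in the gas phase.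

The two sides of the step remain to be set against each other. The geometry's own level has a reaction energy in electronic energy between the separate, relaxed molecules of the two sides at B3LYP-D3(BJ)/def2-SVP in the gas phase that comes to 7.7 kcal/mol. The level that keeps the basis set has a reaction energy in electronic energy between the separate, relaxed molecules of the two sides at B3LYP/def2-SVP//B3LYP-D3(BJ)/def2-SVP in the gas phase that comes to 8.9 kcal/mol. The next level shows a reaction energy in electronic energy between the separate, relaxed molecules of the two sides at M06-2X/def2-TZVP//B3LYP-D3(BJ)/def2-SVP in the gas phase that comes to 4.0 kcal/mol. The remaining level shows a reaction energy in electronic energy between the separate, relaxed molecules of the two sides at ωB97M-V/def2-TZVP//B3LYP-D3(BJ)/def2-SVP in the gas phase that comes to 4.3 kcal/mol.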